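On seeing the structures, the forecaster thought of a shift of the carbamoyl group from one end of the imine to the other. The reactant `C=C(N)/[N:7]=[CH:2]\[C:1](N)=O` carries the carbamoyl carbon C1 on the imine carbon C2, and C2 is doubly bonded to N7, which bears the amino-substituted vinyl group. In the product `[H]/[C-:2]=[N+:7](/C(=C)N)[C:1](N)=O` the same carbamoyl carbon sits on N7. C1-N7 forms and C1-C2 breaks, while C2 keeps its hydrogen and is drawn with a formal negative charge next to a formally positive N7.

The forecaster reasoned that the migrating carbon would have to pass through a bridged arrangement, bound to C2 and to N7 at once. It reasoned that the carbonyl group on C1 could take up electron density from the carbon being left, and that this help would be weakened by the amino group on C1. The forecaster judged the charge-separated product to be much less stable than the neutral imine. The vinyl substituent was thought to ease the positive charge on N7, but the forecaster expected no such relief for the carbanionic C2. From the unstable product the forecaster inferred that the transition state should look like that product. The new bond to nitrogen was expected to be already fairly short, and the old bond to carbon was expected to be well stretched. A late transition state was the guess that went with this geometry. For the barrier the forecaster expected a large value, since a neutral molecule would have to become an ylide by way of a three-membered bridge.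

The geometry comes first. The bond that must be given up starts with C1-C2 at 1.51 Å at the reactant end of the path. At the saddle point the optimised structure has C1-C2 at 2.05 Å at the transition state. For this distance, the forecast of 2.02 Å for C1-C2 is 0.03 Å shorter than the calculated value and counts as a hit. The partner bond is found with C1-N7 at 1.93 Å, and the path ends with C1-N7 at 1.49 Å at the product end of the path. The blind forecast of 1.66 Å for C1-N7 at the transition state is 0.27 Å shorter than the calculated value. The saddle point has a single imaginary frequency of 663i cm-1. In that motion C1-N7 makes up 52% of the stretching of the two forming and breaking bonds in the imaginary mode, and C1-C2 makes up 48% of the stretching of the two forming and breaking bonds in the imaginary mode.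

How far have the two bonds come at this point? For what follows, the charges are IAO charges and the bond orders are of Wiberg's kind, in the IAO basis, at B3LYP-D3(BJ)/def2-SVP. The analysis assigns a bond order of 0.37 for C1-N7 at the transition state and a bond order of 0.33 for C1-C2. Counted against the end points, C1-N7 has made 39% of its change in bond order, while C1-C2 has made 69% of its change in bond order. On average the two forming and breaking bonds stand at 54% of their change in bond order. As to the course of events, along the path the bonds change in one stage. Regarding the place of the saddle point on the path, the blind forecast that the transition state would be late does not hold: the transition state is central.

The charges on the three reacting atoms can be followed in pairs. The carbon that stays behind carries -0.05 e on C2 at the reactant end of the path and -0.29 e on C2 at the transition state. The migrating carbon has 0.40 e on C1 at the reactant end of the path and 0.48 e on C1 at the transition state. The nitrogen shows -0.22 e on N7 at the reactant end of the path and -0.24 e on N7 at the transition state.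

What remains is the energy. By convention, barriers are counted from the minimum at the reactant end of the path; unless something else is named they are given in electronic energy, in the gas phase, at ωB97M-V/def2-TZVP//B3LYP-D3(BJ)/def2-SVP. The two minima are separated by a reaction energy of 31.5 kcal/mol in electronic energy between the minima at the two ends of the path at ωB97M-V/def2-TZVP//B3LYP-D3(BJ)/def2-SVP in the gas phase. The geometry level itself yields a 92.6 kcal/mol barrier in electronic energy above the minimum at the reactant end of the path at B3LYP-D3(BJ)/def2-SVP in the gas phase. A second functional on the same structures returns an 88.1 kcal/mol barrier in electronic energy above the minimum at the reactant end of the path at M06-2X/def2-TZVP//B3LYP-D3(BJ)/def2-SVP in the gas phase. The reference value for the climb to the saddle point is an 86.6 kcal/mol barrier in electronic energy above the minimum at the reactant end of the path at ωB97M-V/def2-TZVP//B3LYP-D3(BJ)/def2-SVP in the gas phase. On the height of this climb, the blind forecast of 48.0 kcal/mol for the barrier in electronic energy above the minimum at the reactant end of the path at ωB97M-V/def2-TZVP//B3LYP-D3(BJ)/def2-SVP in the gas phase lies 38.6 kcal/mol under the calculated value.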